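Let us start with what is drawn on the board. The dipole `[CH2:8]=[N+:5]=[N-:3]` has a methylene end, C8, a central nitrogen, N5, and a terminal nitrogen, N3. The alkene `[CH2:6]=[C:9](COC)C(=O)OC` has an unsubstituted methylene carbon, C6, and a carbon, C9, that carries both the methyl ester group and the methoxymethyl arm. Two new bonds are needed: C8-C6 forms and N3-C9 forms. The product `COC[C@@:9]1(C(=O)OC)[CH2:6][CH2:8][N:5]=[N:3]1` is a five-membered ring in which C9 bears four non-hydrogen neighbours.

What would one say without a computer? The forecaster reasoned that the ester group should bring down the empty orbital of the alkene and that the dipole should offer a high filled orbital. From that pairing it expected an easy approach. The forecaster thought that the two substituents on C9 would work against this and would push the barrier back up. For the overall energy, the forecaster argued that trading two pi bonds for two sigma bonds should release much energy, and it expected the ring and the quaternary centre to take back only a part.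

Now we need a convention before any energy goes on the board: unless something else is named, an energy here is an electronic energy at ωB97M-V/def2-TZVP on geometries from B3LYP-D3(BJ)/def2-SVP in the gas phase, and a barrier is counted from the separated molecules. For this saddle point, a ring of five reacting atoms with the ester carbonyl group s-cis to the alkene's reacting double bond, we write down an 8.9 kcal/mol barrier in electronic energy above the separated molecules at ωB97M-V/def2-TZVP//B3LYP-D3(BJ)/def2-SVP in the gas phase. On the height of the climb: the blind forecast of 13.0 kcal/mol for the barrier in electronic energy above the separated molecules at ωB97M-V/def2-TZVP//B3LYP-D3(BJ)/def2-SVP in the gas phase lies 4.1 kcal/mol over the calculated value. The blind forecast of -38.0 kcal/mol for the reaction energy in electronic energy between the separate, relaxed molecules of the two sides at ωB97M-V/def2-TZVP//B3LYP-D3(BJ)/def2-SVP in the gas phase lies 0.1 kcal/mol over the calculated value and counts as a hit.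

That one saddle point carries several barriers, depending on the functional we put on the same geometries: the barrier in electronic energy above the separated molecules in the gas phase, always with the saddle point and the minima on both sides as optimised at B3LYP-D3(BJ)/def2-SVP, comes to 5.1 kcal/mol at B3LYP-D3(BJ)/def2-SVP, 10.9 kcal/mol at B3LYP/6-31G(d), 7.5 kcal/mol at M06-2X/6-311+G(d,p), 8.8 kcal/mol at ωB97X-D/6-311+G(d,p) and 8.9 kcal/mol at ωB97M-V/def2-TZVP. Measured against the geometry's own level, going from B3LYP-D3(BJ)/def2-SVP to B3LYP/6-31G(d)//B3LYP-D3(BJ)/def2-SVP, in electronic energy in the gas phase, raises the barrier, counted from the separated molecules, by 5.7 kcal/mol. Next, going from B3LYP-D3(BJ)/def2-SVP to M06-2X/6-311+G(d,p)//B3LYP-D3(BJ)/def2-SVP, in electronic energy in the gas phase, raises the barrier, counted from the separated molecules, by 2.4 kcal/mol. And finally, going from B3LYP-D3(BJ)/def2-SVP to ωB97X-D/6-311+G(d,p)//B3LYP-D3(BJ)/def2-SVP, in electronic energy in the gas phase, raises the barrier, counted from the separated molecules, by 3.7 kcal/mol.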